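In `COC(=O)[N-:5][N+:1](C)=[CH2:3].COB(OC)[C:4]#[CH:7]>>COB(OC)[C:4]1=[CH:7][CH2:3][N:1](C)[N:5]1C(=O)OC`, the bonds to be made are C3-C7 and N5-C4, and no bond is broken outright. In the same step C3-N1 drops to a single bond and C7-C4 drops to a double bond.

The first reactant is an overall neutral molecule with three reacting atoms in a row: C3, N1 and N5. C3 is an unsubstituted methylene end that bears two hydrogens. N1, the central atom, carries a methyl group and a formal positive charge. N5 carries a formal negative charge and a methoxycarbonyl group, whose carbonyl carbon is bonded directly to N5. The second reactant is a terminal alkyne. C7 carries one hydrogen, and C4 carries a boron atom directly, with two methoxy groups bonded to that boron through oxygen.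

The product contains a new five-membered ring with one carbon-carbon double bond and no formal charges. C4 now bears N5 beside its boron atom, C7 bears C3 beside its hydrogen, and N1 and N5 are both uncharged.

We have computed 42 reactions of this reaction's class ourselves and counted them into a card (a summary in numbers, counted over reactions of one class); as drawn, each of them is a 1,3-dipolar cycloaddition of an azomethine imine to an alkyne; these reactions all pair an azomethine imine with a terminal alkyne; the card takes, of each reaction, the path that bonds the substituted carbon of the alkyne to the nitrogen end of the dipole. The level is ωB97M-V/def2-TZVP//B3LYP-D3(BJ)/def2-SVP in the gas phase, the energies are electronic, and a barrier counts from the separated molecules. Eight of ten barriers of the card lie between 4.4 kcal/mol and 13.3 kcal/mol; the median is 9.9 kcal/mol. On its own members, one left out at a time, the card's estimate errs by 2.7 kcal/mol on the mean and stays within two kcal/mol for 43% of them. For this reaction, left out of the count, the card says 10.0 kcal/mol. This reaction's own calculation finds a barrier of 2.4 kcal/mol. Of the card's barriers eight in ten fill a range, and this one lies under its lower end. The estimate missed by 7.6 kcal/mol, too high; that is larger than the card's mean error of 2.7 kcal/mol. At the saddle point, in eight of ten of the card's reactions C3-C7 measures between 2.05 Å and 2.28 Å; the card's estimate is 2.15 Å, the calculated length 2.09 Å; in eight of ten of the card's reactions N5-C4 measures between 2.39 Å and 2.62 Å; the card's estimate is 2.50 Å, the calculated length 2.51 Å.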